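Start with the groups at the reacting atoms, as you can read them off the drawing: `CO[C:9]([CH:7]=[CH2:5])=[CH2:4].C1CC1[C:2](C1CC1)=[S:8]>>CO[C:9]1=[CH:7][CH2:5][S:8][C:2](C2CC2)(C2CC2)[CH2:4]1`.

As drawn, from left to right, this step is a hetero-Diels-Alder reaction of a diene with a thiocarbonyl compound.

What sits at those atoms? In the thiocarbonyl compound, C2 is double-bonded to S8 and carries two cyclopropyl groups. The diene is a chain of four carbons with two double bonds, and its two ends, C4 and C5, are unsubstituted methylene ends. C9, next to C4, carries a methoxy group, and C7, next to C5, carries one hydrogen.

What do you find on the product side? One molecule stands there, a six-membered ring of five carbons and one sulfur. Which bonds are new? C4-C2 forms and C5-S8 forms, each joining a methylene end of the diene to one end of the thiocarbonyl double bond. Which bonds are gone? No pair of atoms bonded on the left comes apart on the right, and the change lies in the double bonds. C2-S8 drops to a single bond, C4-C9 drops to a single bond, C7-C5 drops to a single bond, and C9-C7 rises to a double bond. C2 now has four single bonds, to S8, to C4 and to one carbon of each cyclopropyl group.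

The geometries come from B3LYP-D3(BJ)/def2-SVP and stay the same at both levels; reaction energies are differences between the separate, relaxed molecules of the two sides; the energies are electronic, in the gas phase.

The reaction energy of this step is -28.2 kcal/mol at B3LYP-D3(BJ)/def2-SVP, -31.9 kcal/mol at ωB97M-V/def2-TZVP; the shift is -3.7 kcal/mol.

Among the 160 steps counted for this class, the shift has a median of -3.8 kcal/mol, eight of ten from -5.9 kcal/mol to -1.6 kcal/mol; this step is not among those counted; it lies inside that span.

For a further step in this class, the reaction energy at ωB97M-V/def2-TZVP is estimated as the one at B3LYP-D3(BJ)/def2-SVP less 3.8 kcal/mol, usually to within 2.2 kcal/mol (how far that span reaches from its median); what the margin covers is the shift's spread among the counted steps, not the error of either level; in this class the margin exceeds half of the median shift (2.2 kcal/mol against 3.8 kcal/mol): eight of ten counted steps shift the same way, by anything from -5.9 kcal/mol to -1.6 kcal/mol, so the rule gives the direction rather than the size.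

Worked on this step, -28.2 kcal/mol less 3.8 kcal/mol makes -32.0 kcal/mol; at ωB97M-V/def2-TZVP the calculation gives -31.9 kcal/mol; the difference, 0.1 kcal/mol, is inside the margin; if the 3.8 kcal/mol is left out, the gap comes to 3.7 kcal/mol.

How often such an estimate holds was counted on some computed cases of the class; for further cases it may hold less often.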